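At the transition state of this step, where is the chlorine? Here is the reaction as drawn, with the reacting atoms labelled: `COC(=O)c1n(Cc2ccc(cc2)-c2ccccc2-n2nnnc2)c(CCCC)n[c:1]1[Cl:6].C[S-:8]>>C[S:8][c:1]1nc(CCCC)n(Cc2ccc(-c3c(cccc3)-n3nnnc3)cc2)c1C(OC)=O.[Cl-:6]`. The step is an attack of an anion at a halogen-bearing aromatic carbon.

Reading the substrate from the drawing, its core is a five-membered ring with two nitrogens. A butyl group stands on the ring carbon between those nitrogens, and a benzyl group stands on one of the nitrogens; that benzyl group carries a further benzene ring with a tetrazole on it. C1 is a ring carbon with Cl6 on it. One neighbour of C1 is a ring nitrogen; the other neighbour is the ring carbon that bears the ester group. The methanethiolate is a methyl group on S8, and S8 carries the negative charge. Two bonds have to change: C1-S8 forms and C1-Cl6 breaks. In the product, S8 and its methyl group sit on C1, and Cl6 has left as chloride.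

That sets the questions. How close is S8 to C1 at the saddle point, and how far has Cl6 moved off? How much bond does each distance stand for? Which partner gives up charge? How high is the barrier, and where does the step finish?

First the chlorine. The substrate has C1-Cl6 at 1.72 Å in the path's first minimum. The calculation places C1-S8 at 2.33 Å and C1-Cl6 at 1.77 Å at the transition state. The product has C1-S8 at 1.76 Å in the path's last minimum.

The charges and the Wiberg bond orders stem from GFN2-xTB. What do the two bonds look like in those terms? The computed structure has C1-S8 with a bond order of 0.40 at the saddle and C1-Cl6 with a bond order of 0.93.

And the charge? The methanethiolate has given up charge at the transition state, and the substrate has taken up charge at the saddle point.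

Now the cost. The energies and coordinates stem from OrbMol v2, which is a neural network potential. The zero is the partners' complex, with gas-phase electronic energy, where nothing else is named. For this step the computation finds a barrier of 18.7 kcal/mol. Where does the step finish? The balance of the step is a reaction energy that comes to -30.9 kcal/mol from the first minimum to the last, with the products still together as one complex. The path was followed from a single initial conformer. The potential was trained to match ωB97M-V/def2-TZVPD. To match DFT on similar steps, the energy of the saddle point was lowered by three tenths of a kcal/mol.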